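Read the groups off the drawing: `N#CC/C=[C:5]1\[CH2:1][C:7](=O)[O:8]1>>N#CCC=[C:5]=[O:8].O=[C:7]=[CH2:1]`. The step drawn here, read from left to right, is a [2+2] cycloreversion of a 4-alkylidene beta-lactone to two ketenes. The reactant `N#CC/C=[C:5]1\[CH2:1][C:7](=O)[O:8]1` has a four-membered lactone ring. C5 carries an exocyclic carbon-carbon double bond, and the alkene carbon beyond it bears a cyanomethyl group. C1 is the ring methylene, with two hydrogens, bonded to C5 and to C7. C7 is the carbonyl carbon of the lactone, and the ring oxygen O8 links it to C5. Two bonds break: C1-C5 and C7-O8. C1-C7 rises to a double bond, and O8-C5 rises to a double bond. C5 and O8 end up in the substituted ketene `N#CCC=C=O`, which carries the cyano group on its chain. C1 and C7 end up in the parent ketene `[CH2:1]=[C:7]=O`, with C1 as its methylene end. Every structure stays as optimised in the gas phase; a solvent model changes the energy alone; every barrier is taken from the reactant at its lowest located minimum; the barriers told here are electronic energies, all at B3LYP-D3(BJ)/def2-SVP. From the gas phase to a conductor-like polarizable continuum model of acetonitrile this step's barrier goes from 48.2 kcal/mol to 43.6 kcal/mol, a shift of -4.6 kcal/mol with the change of medium. Looking at all 55 counted steps of this class, the barrier shifts by a median of -4.7 kcal/mol, in eight of ten steps by -7.1 kcal/mol to -2.9 kcal/mol; this step belongs to those counted and lies within that span. As for a further step of this class, the barrier in the conductor-like model of acetonitrile is estimated as the one in the gas phase less 4.7 kcal/mol, plus or minus 2.4 kcal/mol, the span's greatest distance from the median; no error of a continuum model is in that margin, only the spread of the shift; the margin of this class is larger than half of its median shift (2.4 kcal/mol against 4.7 kcal/mol): in eight of ten counted steps the barrier shifts the same way, by -7.1 kcal/mol at one end and -2.9 kcal/mol at the other. Taking this step as the case, 48.2 kcal/mol less 4.7 kcal/mol is 43.5 kcal/mol; computed in the conductor-like model of acetonitrile, the barrier is 43.6 kcal/mol, and that leaves 0.1 kcal/mol, inside the margin; without the 4.7 kcal/mol of the rule the gap is 4.6 kcal/mol.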